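The methoxy member is drawn as `CC(=O)Oc1cccc([C:7]#[N+:1][S-:8])c1.CO[CH:3]=[CH2:6]>>CO[C@H:3]1[S:8][N:1]=[C:7](c2cccc(OC(C)=O)c2)[CH2:6]1`, and the methyl member as `CC(=O)Oc1cccc([C:7]#[N+:1][S-:8])c1.C[CH:3]=[CH2:6]>>CC(=O)Oc1cccc([C:7]2=[N:1][S:8][C@H:3](C)[CH2:6]2)c1`. Read from left to right, both reactions drawn here are of one class: each is a 1,3-dipolar cycloaddition of a nitrile sulfide to an alkene.

The one difference between the two drawings is the group on C3: the methoxy member carries a methoxy group there, joined through its oxygen, and the methyl member carries a methyl group, joined through its carbon. Both reactions use the same nitrile sulfide, a benzene ring with an acetate ester on one carbon and, meta to it, the chain C7, N1, S8. C7 and N1 are joined by a triple bond, N1 bears the formal plus charge and S8 the formal minus charge. The other partner is a small alkene: methyl vinyl ether in the methoxy member, propene in the methyl member. Its double bond joins C3 to C6, and C6 is a plain methylene end.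

In both reactions, two bonds form: C7-C6 and S8-C3. C6-C3 drops to a single bond. C7-N1 is drawn triple on the left and double on the right. The changed group sits directly on C3, an atom that gains a bond. The acetate ester lies further off and is the same in both.

Each product is a five-membered ring of one sulfur, one nitrogen and three carbons. In that ring, C7 carries the benzene ring and a double bond to N1, C6 is a methylene, and C3 holds a hydrogen and the changed group. The formal charges are gone.

The zero of both barriers is the separated molecules; electronic energy and the level B3LYP-D3(BJ)/def2-SVP hold for every barrier here; two barriers that lie 1.0 kcal/mol or less apart count as too close to call; the geometries come from the gas phase for both media. The methoxy member's barrier stands at 4.1 kcal/mol and the methyl member's at 4.3 kcal/mol in the gas phase: 0.2 kcal/mol apart, and so too close to call. In a conductor-like polarizable continuum model of acetonitrile the calculation gives 5.5 kcal/mol for the methoxy member and 6.6 kcal/mol for the methyl member; between the two lies a gap of 1.1 kcal/mol, the methoxy member being the lower. With the change of medium the methoxy member's barrier moves by +1.4 kcal/mol and the methyl member's by +2.3 kcal/mol: the gap (the methyl member's barrier less the methoxy member's) goes from +0.2 kcal/mol to +1.1 kcal/mol and so moves by 0.9 kcal/mol. With 522 pairs of 364 reactions of this class counted, the same change of medium moves a barrier by 2.9 kcal/mol in the median and a pair's gap by 0.6 kcal/mol, sizes without sign; eight of ten gaps move by 1.2 kcal/mol or less; of the 284 pairs whose gap is called in the gas phase, the order is kept in the conductor-like model of acetonitrile by 235, turned round by 1 and too close to call for 48; the count holds this pair too. When a further pair of the class is taken up, the estimate of the gap in the conductor-like model of acetonitrile is the gap in the gas phase, to within 1.2 kcal/mol in eight cases of ten; a single barrier is another matter: its median move, 2.9 kcal/mol, is at least twice the gap's, 0.6 kcal/mol; none of these numbers says how accurate the continuum model is. This pair's gap moves by 0.9 kcal/mol, within the 1.2 kcal/mol that eight of ten keep; in the gas phase the two are too close to call; in the conductor-like model of acetonitrile the methoxy member has the lower barrier.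

How often such an estimate holds was counted on some computed cases of the class; for further cases it may hold less often.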